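The bonds to be made and broken are read from the labelled reaction `Cl[C:9]1=[CH:4]CC[CH:8]=[CH:3]1.C[C:7]#[C:1]C#N>>C[C:7]1=[C:1](C#N)[C@H:4]2CC[C@@H:8]1[CH:3]=[C:9]2Cl`. As drawn, from left to right, this step is a Diels-Alder reaction with an alkyne as the dienophile.

Two bonds form between the partners, C4-C1 and C8-C7, and no pair of atoms joined on the left is parted on the right. The left side holds two molecules. The first, `Cl[C:9]1=[CH:4]CC[CH:8]=[CH:3]1`, is a six-membered carbocycle with double bonds at C4-C9 and C3-C8, linked by the single bond C9-C3; C4 and C8 are the ends of the diene. A chlorine atom is attached to C9, an inner carbon of the diene, and C4 and C8 each carry one hydrogen. The second molecule, `C[C:7]#[C:1]C#N`, is the alkyne, with its triple bond at C1-C7, a cyano group on C1 and a methyl group on C7. The right side holds one molecule, `C[C:7]1=[C:1](C#N)[C@H:4]2CC[C@@H:8]1[CH:3]=[C:9]2Cl`, a bicyclic compound with C4 and C8 as bridgeheads, both drawn as stereocentres. C4-C9 and C3-C8 each drop to a single bond, C9-C3 rises to a double bond, and C1-C7 drops to a double bond. The new six-membered ring runs through C4, C1, C7, C8, C3 and C9. Its two double bonds bear the chlorine atom, the cyano group and the methyl group.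

The two reaction energies told here are taken between the separate, relaxed molecules of the two sides, as the product side's energy less the reactant side's; a single level serves throughout, B3LYP-D3(BJ)/def2-SVP in the gas phase, for geometries and harmonic frequencies too; the class is one in which two molecules become one; each species counts as an ideal gas at 1 atm, 298.15 K. The electronic reaction energy of this step, -51.2 kcal/mol, becomes -33.4 kcal/mol in free energy: the correction amounts to +17.8 kcal/mol. By itself the entropy term is +14.3 kcal/mol: of two molecules' translation and rotation only one molecule's is left in the product; zero-point energy and thermal enthalpy make up the other +3.5 kcal/mol of the correction. Taking every class together, over 22,021 computed steps in which two molecules become one, none larger than 28 non-hydrogen atoms, the median of the corrections is +18.1 kcal/mol and four in five fall between +16.1 kcal/mol and +19.7 kcal/mol; for a step whose class is not counted, that gives: electronic reaction energy plus 18.1 kcal/mol, margin 2.0 kcal/mol. That margin comes from the classes counted, most of them cycloadditions, and does not hold for every class: many steps that join two molecules add only about 15 kcal/mol. Among 121 counted steps of this class the median correction is +16.6 kcal/mol; +15.6 kcal/mol to +19.0 kcal/mol holds four in five; this step's own correction lies inside that range. For a further step of the class: add 16.6 kcal/mol to its electronic reaction energy to obtain the one in free energy; margin 2.4 kcal/mol (how far that range reaches from its median); what the margin covers is the correction's spread, not the error of a reaction energy. For this step the count of molecules alone leads to -33.1 kcal/mol, the calculation to -33.4 kcal/mol: a gap of 0.3 kcal/mol, inside the count's margin of 2.0 kcal/mol. With the class known, -51.2 kcal/mol plus 16.6 kcal/mol comes to -34.6 kcal/mol, which leaves 1.2 kcal/mol to the computed -33.4 kcal/mol, inside the class's margin of 2.4 kcal/mol; on this step the rule by the count of molecules is the closer of the two.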